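`CC(C)/[C:7](=[CH:5]/[CH-:1][N+:3](C)=[CH2:4])[CH3:2]`

The bonds to be made and broken here are H2-C4 and H2-C2, in this reaction: `CC(C)/[C:7](=[CH:5]/[CH-:1][N+:3](C)=[CH2:4])[CH3:2]>>CC(C)[C:7](/[CH:5]=[CH:1]\[N:3](C)[CH3:4])=[CH2:2]`. The step drawn here, read from left to right, is a [1,6] shift of hydrogen from a methyl group, cis to the dipole on the far carbon of the vinyl group, to the methylene end of a vinyl azomethine ylide, giving an N-methyl-1-aminodiene. The reactant carries formal charges on two neighbouring atoms: plus on N3, minus on C1. N3 bears a methyl group and a double bond to C4, the methylene end, which has two hydrogens. C1 bears one hydrogen and is bonded to C5, which also bears one hydrogen and stands in a double bond to C7. C7 carries an isopropyl group and the methyl carbon C2, whose three hydrogens include H2. In the step, H2-C2 breaks and H2-C4 forms. C2-C7 rises to a double bond, C7-C5 drops to a single bond, C5-C1 rises to a double bond, and N3-C4 drops to a single bond. The product has no formal charges. C2 is now the methylene end of a diene running C2, C7, C5, C1, with N3 on C1, and C4 is a second methyl group on N3. The class here is one where one molecule passes through the saddle point; the barriers stand above the reactant at its lowest located minimum, and B3LYP-D3(BJ)/def2-SVP, gas phase, supplied energies, geometries and harmonic frequencies. A barrier with zero-point energy is the electronic barrier plus the change in the energy that vibrations retain at absolute zero. -1.7 kcal/mol: that is the correction of this step, whose barrier is 5.5 kcal/mol in electronic energy and 3.8 kcal/mol with zero-point energy. The corrections of 127 counted steps of the class have a median of -1.6 kcal/mol; four fifths lie from -2.1 kcal/mol to -1.2 kcal/mol; the step told here lies inside that range. Expect a further step's barrier with zero-point energy to be its electronic barrier less 1.6 kcal/mol, with a margin of 0.5 kcal/mol, as in at least four of five counted steps of the class. Checked on this step itself: 3.9 kcal/mol from the rule, 3.8 kcal/mol from the calculation, a distance of 0.1 kcal/mol, inside the margin.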